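`[H]/[N:8]=[C:4](/[CH:2]=[C:3](N)N)[NH:1]C`

Question: how does the methylamino nitrogen N1 of `[H]/[N:8]=[C:4](/[CH:2]=[C:3](N)N)[NH:1]C` move from C4 to C3 to give `C[NH:1][C:3](N)(N)[CH:2]=[C:4]=[NH:8]`, in what sequence do the bonds change, where does the transition state lie, and how high is the barrier?

Start with the groups on the reacting atoms. C4 is the imine carbon: it is doubly bonded to N8, which carries one hydrogen, and it holds the methylamino nitrogen N1. C2 is a carbon with one hydrogen that links C4 and C3. C3 carries two amino groups and is drawn with a double bond to C2. In the product N1 sits on C3, which now holds three nitrogens and has four single bonds, while C4 is left with only C2 and N8 as neighbours. As drawn, N1-C3 forms and N1-C4 breaks. In the drawn structures C3-C2 drops to a single bond and C4-C2 rises to a double bond. The reacting atoms N1, C4, C2 and C3 make a ring of four atoms at the transition state.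

What would one expect from the structures alone? The forecaster reasoned that a shift of a nitrogen through four centres would have poor overlap at both ends and would create a cumulated chain, so it expected the climb to be costly. The forecaster judged that the product should lie above the reactant, so the transition state should look like the product. It reasoned that the lone pair on N1 could reach C3 only once N1 had pulled away from C4, so loss of the old bond was expected to come before the new one. The forecaster expected both changes to run over one saddle point, with no dissociated intermediate expected on the way.

Now the path itself, with two conventions set down. For the energies, barriers are counted from the minimum at the reactant end of the path; unless something else is named they are given in electronic energy, in the gas phase, at B3LYP-D3(BJ)/def2-SVP. For the bonds, by bond order is meant the Wiberg bond order in the IAO basis.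

The place to look at in the middle of the stretch is N1, with its old partner on one side and its new partner on the other: 50% into the stretch of the path in which the bonds change, the electronic energy at B3LYP-D3(BJ)/def2-SVP in the gas phase stands at 51.3 kcal/mol above the minimum at the reactant end of the path; N1-C3 is 1.82 Å long (bond order 0.52), N1-C4 is 1.56 Å long (0.81).

On the sequence, the blind forecast that N1-C4 would change before N1-C3 along the path does not hold: along the path N1-C3 changes before N1-C4.

Where is the top of the path? The calculation shows that the transition state comes at 67% of the stretch of the path in which the bonds change. On its position, the blind forecast that the transition state would be late holds: judged by how far the bond changes have come, the transition state is late.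

How high is that top? The calculation gives a barrier of 54.6 kcal/mol in electronic energy above the minimum at the reactant end of the path at B3LYP-D3(BJ)/def2-SVP in the gas phase. A second level on the same geometry gives a barrier of 52.5 kcal/mol in electronic energy above the minimum at the reactant end of the path at ωB97M-V/def2-TZVP//B3LYP-D3(BJ)/def2-SVP in the gas phase. On the height, the blind forecast of 50.0 kcal/mol for the barrier in electronic energy above the minimum at the reactant end of the path at B3LYP-D3(BJ)/def2-SVP in the gas phase came out 4.6 kcal/mol too low.

What remains is the product end, where the distance between N1 and C4 is the thing to watch: 99% into the stretch of the path in which the bonds change, the electronic energy at B3LYP-D3(BJ)/def2-SVP in the gas phase stands at 41.0 kcal/mol above the minimum at the reactant end of the path; N1-C3 is 1.50 Å long (bond order 0.90), N1-C4 is 2.32 Å long (0.07).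

On the number of stages, the blind forecast that the path would run in one stage holds: the path has a single stage.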